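`C[N:8]=[N+:9]=[N-:3].Fc1ccccc1[C:6]#[CH:7]>>C[n:8]1[n:9][n:3][c:6](-c2ccccc2F)[cH:7]1`

`COC[N:8]=[N+:9]=[N-:3].Fc1ccccc1[C:6]#[CH:7]>>COC[n:8]1[n:9][n:3][c:6](-c2ccccc2F)[cH:7]1`

One class holds both reactions shown: taken from left to right as drawn, either one is a 1,3-dipolar cycloaddition of an azide to an alkyne.

The methyl member and the methoxymethyl member start from one and the same alkyne: C6 and C7 are joined by a triple bond, C7 bears hydrogen, and C6 bears a phenyl ring with fluorine on the ring carbon next to the point of attachment. Beside it, on the left-hand side of each reaction, stands an azide, a chain of the three nitrogen atoms N8, N9 and N3, drawn with double bonds N8-N9 and N9-N3, a formal positive charge on N9 and a formal negative charge on N3. The right-hand side of each reaction holds one neutral molecule in place of these two: a five-membered triazole ring, running N8, N9, N3, C6, C7 and back to N8, with C7 lying between N8 and C6. Two bonds form, N8-C7 and N3-C6. No connection between atoms is broken; what is gone is the triple bond C7-C6, the pair of double bonds along the nitrogen chain as drawn, and both formal charges. The one group that is changed stands on N8, an atom whose bonds change, on both sides: a methyl group in the methyl member, a methoxymethyl group in the methoxymethyl member. There a methylene carbon is bonded to N8, and the oxygen lies one atom beyond it, carrying the terminal methyl.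

Reaction energies are ranked with their signs, the more negative being the lower, and not ranked at 1.0 kcal/mol or less apart; one definition serves both members: right-hand side less left-hand side, taken between the separate, relaxed molecules of the two sides; the four reaction energies are electronic energies, computed for the gas phase; the same structures, those optimised at B3LYP-D3(BJ)/def2-SVP, are used at both levels.

For the reaction energy at B3LYP-D3(BJ)/def2-SVP the calculation returns -78.3 kcal/mol for the methyl member and -77.5 kcal/mol for the methoxymethyl member: too close to call, the difference being 0.8 kcal/mol.

The methyl member has a reaction energy of -78.1 kcal/mol at ωB97M-V/def2-TZVP, the methoxymethyl member one of -77.0 kcal/mol; the difference comes to 1.1 kcal/mol, and the lower value belongs to the methyl member.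

Subtracting the methyl member's reaction energy from the methoxymethyl member's gives the energy of a formal exchange: the methoxymethyl member's reaction forwards, the methyl member's backwards.

The shifts from B3LYP-D3(BJ)/def2-SVP to ωB97M-V/def2-TZVP are +0.2 kcal/mol (the methyl member) and +0.5 kcal/mol (the methoxymethyl member); the difference was +0.8 kcal/mol and becomes +1.1 kcal/mol: a change of 0.3 kcal/mol.

For 420 pairs from 327 reactions of the class, signs aside, the median is 0.6 kcal/mol for a reaction energy's shift and 0.4 kcal/mol for a difference's change, and 0.8 kcal/mol bounds the change in eight pairs out of ten; 264 pairs can be ranked at B3LYP-D3(BJ)/def2-SVP, and at ωB97M-V/def2-TZVP the ranking is unchanged in 237, reversed in none and lost, as too close, in 27; this pair was itself counted.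

If a further pair from the class is to be judged, the difference at ωB97M-V/def2-TZVP can be put equal to the one at B3LYP-D3(BJ)/def2-SVP, a rule that is off by 0.8 kcal/mol or less eight times out of ten; of the 264 ranked pairs the ranking survives in 237; one reaction energy alone shifts by 0.6 kcal/mol in the median, more than the 0.4 kcal/mol of a difference but short of double; the 0.8 kcal/mol reflects how the differences scatter, not how accurate either level is.

This pair: a change of 0.3 kcal/mol in the difference, within the 0.8 kcal/mol that covers eight pairs in ten; no ranking can be given at B3LYP-D3(BJ)/def2-SVP; at ωB97M-V/def2-TZVP the methyl member is the lower.

How often such an estimate holds was counted on some computed cases of the class; for further cases it may hold less often.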